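`CO[C:8]([O:7][CH2:3][C:6](c1cccc(C#N)c1)=[CH2:9])=[S:1]`

Six atoms make up the ring in which the bonds change: S1, C8, O7, C3, C6 and C9. Here is the reaction as drawn: `CO[C:8]([O:7][CH2:3][C:6](c1cccc(C#N)c1)=[CH2:9])=[S:1]>>CO[C:8](=[O:7])[S:1][CH2:9][C:6](c1cccc(C#N)c1)=[CH2:3]`.

As drawn, from left to right, this step is a concerted [3,3] rearrangement of an O-allylic thiono compound to the S-allylic thiolo compound.

I read the drawing as I would any substrate on my desk. C8 carries the methoxy group, O7 and the doubly bonded sulfur S1. O7 is joined to the methylene C3, and C3 is joined to C6. C6 carries the aryl ring with its cyano group and the terminal methylene C9. The new bond S1-C9 forms, and O7-C3 breaks. On one side of the ring, C8-O7 rises to a double bond and S1-C8 drops to a single bond. On the other side, C3-C6 rises to a double bond and C6-C9 drops to a single bond.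

That much comes from the structures. How high is the saddle point? From where is that height counted? How far does the number move with the method, and what does a solvent do to it?

What follows is electronic energy at ωB97M-V/def2-TZVP on geometries from B3LYP-D3(BJ)/def2-SVP in the gas phase wherever nothing else is named, with each barrier counted from the reactant at its lowest located minimum. For the reactant `C=C(COC(=S)OC)c1cccc(C#N)c1`, the calculation finds a barrier of 29.2 kcal/mol in electronic energy above the reactant at its lowest located minimum at ωB97M-V/def2-TZVP//B3LYP-D3(BJ)/def2-SVP in the gas phase.

That is one starting point. The minimum at the reactant end of the path is a starting point of its own, and from it the same saddle point carries a barrier of 26.6 kcal/mol in electronic energy above the minimum at the reactant end of the path at ωB97M-V/def2-TZVP//B3LYP-D3(BJ)/def2-SVP in the gas phase.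

Now keep the structures and change the method. With the saddle point and the minima on both sides kept as optimised at B3LYP-D3(BJ)/def2-SVP, the barrier in electronic energy above the reactant at its lowest located minimum in the gas phase comes to 24.2 kcal/mol at B3LYP-D3(BJ)/def2-SVP, 30.6 kcal/mol at M06-2X/6-31G(d), 25.8 kcal/mol at PBE0-D3(BJ)/def2-TZVP, 30.0 kcal/mol at ωB97X-D/def2-SVP and 29.2 kcal/mol at ωB97M-V/def2-TZVP.

Each method can also be set against the level that supplied the geometries. Here, going from B3LYP-D3(BJ)/def2-SVP to M06-2X/6-31G(d)//B3LYP-D3(BJ)/def2-SVP, in electronic energy in the gas phase, raises the barrier, counted from the reactant at its lowest located minimum, by 6.4 kcal/mol, and going from B3LYP-D3(BJ)/def2-SVP to ωB97X-D/def2-SVP//B3LYP-D3(BJ)/def2-SVP, in electronic energy in the gas phase, raises the barrier, counted from the reactant at its lowest located minimum, by 5.8 kcal/mol. In the third comparison, going from B3LYP-D3(BJ)/def2-SVP to PBE0-D3(BJ)/def2-TZVP//B3LYP-D3(BJ)/def2-SVP, in electronic energy in the gas phase, raises the barrier, counted from the reactant at its lowest located minimum, by 1.6 kcal/mol.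

Next, what does a solvent around the molecule do? With the first solvent in the calculation, going from the gas phase to a conductor-like polarizable continuum model of acetonitrile at B3LYP-D3(BJ)/def2-SVP, in electronic energy, lowers the barrier, counted from the reactant at its lowest located minimum, by 1.3 kcal/mol, and going from the gas phase to the SMD (solvation model based on density) continuum model of acetonitrile at B3LYP-D3(BJ)/def2-SVP, in electronic energy, lowers the barrier, counted from the reactant at its lowest located minimum, by 1.8 kcal/mol. With the second, going from the gas phase to a conductor-like polarizable continuum model of toluene at B3LYP-D3(BJ)/def2-SVP, in electronic energy, moves the barrier, counted from the reactant at its lowest located minimum, by 0.7 kcal/mol, which counts as about the same, and going from the gas phase to the SMD (solvation model based on density) continuum model of toluene at B3LYP-D3(BJ)/def2-SVP, in electronic energy, moves the barrier, counted from the reactant at its lowest located minimum, by 0.9 kcal/mol, which counts as about the same.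

Where does the step lead? It ends at `[CH2:3]=[C:6]([CH2:9][S:1][C:8](=[O:7])OC)c1cccc(C#N)c1`, where S1 is bonded to C9 and C3 is the terminal methylene. The calculation reports a reaction energy in electronic energy between the minima at the two ends of the path at B3LYP-D3(BJ)/def2-SVP in the gas phase that comes to -16.7 kcal/mol. The step delivers a reaction energy in electronic energy between the minima at the two ends of the path at ωB97M-V/def2-TZVP//B3LYP-D3(BJ)/def2-SVP in the gas phase that comes to -18.8 kcal/mol.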